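In `C[S@:6](=[O:1])[S:4][CH2:9]c1ccoc1>>C[S:6][OH:1].c1cc([CH:9]=[S:4])co1`, one bond has to be made, H9-O1, and two have to be broken, H9-C9 and S4-S6. The step drawn here, read from left to right, is a syn elimination of a thiosulfinate over five centres, giving a thiocarbonyl compound and a sulfenic acid. The reactant `C[S@:6](=[O:1])[S:4][CH2:9]c1ccoc1` is a single molecule with two sulfur atoms joined to each other: S6 carries O1 and a methyl group, and S4 is linked to the methylene carbon C9. H9 is one of the two hydrogens on C9, and a furan ring stands on the same carbon, attached through the ring carbon one atom removed from the ring oxygen. S6 is drawn with a defined configuration in the reactant, and this stereocentre is gone in the product that holds S6. The product side consists of two molecules. In the sulfenic acid `C[S:6][OH:1]`, the former H9 is bonded to O1, and S6-O1 drops to a single bond from the double bond drawn in the reactant. In the thiocarbonyl compound `[S:4]=[CH:9]c1ccoc1`, C9-S4 rises to a double bond, and S4 is a terminal atom with C9 as its sole neighbour. O1 and C9 lie three bonds apart in the reactant, through S6 and S4; with H9 between them, these atoms make up a ring of five atoms at the transition state. Both reaction energies are differences between the separate, relaxed molecules of the two sides, product side less reactant side; energies, geometries and harmonic frequencies alike come from B3LYP-D3(BJ)/def2-SVP, gas phase; in this class one molecule becomes two. The correction of this step is -1.9 kcal/mol: its reaction energy is 11.6 kcal/mol in electronic energy and 9.7 kcal/mol with zero-point energy. The correction is a change in zero-point energy, the energy that every vibration keeps even at absolute zero: one molecule ends as two, so some vibrations have turned into free motion, and the product side holds less zero-point energy. Over 8,144 computed steps of every class in which one molecule becomes two (up to 24 non-hydrogen atoms), the correction has a median of -3.8 kcal/mol, and four in five lie between -5.0 kcal/mol and -2.4 kcal/mol; so a step of no known class is estimated by its electronic reaction energy less 3.8 kcal/mol, with 1.4 kcal/mol as the margin. Set apart as this class, 83 counted steps show a median correction of -2.5 kcal/mol, with -2.8 kcal/mol to -2.0 kcal/mol for four in five; the step told here stands over that range. With the class known, take 2.5 kcal/mol off a further step's electronic reaction energy to get the one with zero-point energy, with a margin of 0.5 kcal/mol, as far as that range reaches from the median; the margins told here describe the correction's spread, not the reaction energy's accuracy. Worked on this step, the rule by the count of molecules gives 7.8 kcal/mol; computed: 9.7 kcal/mol; 1.9 kcal/mol apart, outside the count's margin of 1.4 kcal/mol. The class's rule on this step: 11.6 kcal/mol less 2.5 kcal/mol gives 9.1 kcal/mol, 0.6 kcal/mol from the computed 9.7 kcal/mol, outside the class's margin of 0.5 kcal/mol; on this step the class's rule is the closer of the two.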